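In the reaction `Clc1ccc([C:6]#[C:9][CH2:5][B:7]2OCCO2)cc1.[CH2:1]=[O:4]>>Clc1ccc([C:6](=[C:9]=[CH2:5])[CH2:1][O:4][B:7]2OCCO2)cc1`, a para-chlorophenyl group sits on C6 at one end of the carbon-carbon triple bond, and a methylene carbon, C5, sits on C9 at the other end. The step drawn here, read from left to right, is a propargylboration of an aldehyde, in which the far end of the triple bond takes the carbonyl carbon over a ring of six. The alkyne `Clc1ccc([C:6]#[C:9][CH2:5][B:7]2OCCO2)cc1` is a propargylic boronic ester: C5 carries B7, and B7 belongs to a five-membered ring made up of two oxygen atoms and a two-carbon bridge. Its partner `[CH2:1]=[O:4]` is formaldehyde, in which C1 bears two hydrogen atoms and a double bond to O4. The product `[CH2:5]=[C:9]=[C:6]([CH2:1][O:4][B:7]1OCCO1)c1ccc(Cl)cc1` is an allene, with C6, C9 and C5 joined in a chain by two double bonds. Two bonds are new on the product side, C6-C1 and B7-O4, and one is gone, C5-B7. The O4-C1 bond drops to a single bond. The C9-C5 bond rises to a double bond, and C6-C9, a triple bond in the alkyne, is a double bond in the allene. C6 has two neighbours in the alkyne and three in the allene: C9, the aryl carbon and C1. C1 is now a methylene carbon between C6 and O4. C5 ends as a terminal methylene group, bonded to C9 and two hydrogen atoms. B7, bonded to one carbon and two oxygen atoms in the alkyne, carries three oxygen atoms in the product, which is a borate ester.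

Each reaction energy is taken between the separate, relaxed molecules of the two sides; the energies are electronic, in the gas phase; the geometries come from B3LYP-D3(BJ)/def2-SVP and stay the same at both levels. This step's reaction energy is -48.5 kcal/mol at B3LYP-D3(BJ)/def2-SVP and -45.4 kcal/mol at ωB97M-V/def2-TZVP; that is a shift of +3.1 kcal/mol. Within the class, over 48 counted steps, the median shift is +3.6 kcal/mol, with eight of ten between +2.8 kcal/mol and +4.7 kcal/mol; this step, one of those counted, lies inside that span. As to a further step of the class, the class's rule gives that step's reaction energy at ωB97M-V/def2-TZVP as the one at B3LYP-D3(BJ)/def2-SVP plus 3.6 kcal/mol, with a margin of 1.1 kcal/mol, as far as that span reaches from the median; that margin is on the change of level alone. Applied to this step, the rule turns -48.5 kcal/mol into -44.9 kcal/mol (plus 3.6 kcal/mol), where ωB97M-V/def2-TZVP gives -45.4 kcal/mol, 0.5 kcal/mol away, inside the margin; taken over unchanged, the value at B3LYP-D3(BJ)/def2-SVP would lie 3.1 kcal/mol from the one at ωB97M-V/def2-TZVP.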